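A student looks at this step and asks which bonds change. `O=C1Nc2ccc(Cl)cc2[C@]1(O)C[C:2](c1ccccc1Cl)=[O:5].[RuH:4]<-1<-2<-3<-4<-5<-6(<-[cH]7[cH]6[cH]2[cH]3[cH]5[cH]74)[N](S(=O)(=O)c2ccc(cc2)C)CC[NH2:6]1>>O=C1Nc2ccc(Cl)cc2[C@]1(O)C[C@H:2](c1ccccc1Cl)[OH:5].[Ru:4]<-1<-2<-3<-4<-56([N](CC[NH:6]6)S(c6ccc(cc6)C)(=O)=O)<-[cH]6[cH]5[cH]1[cH]2[cH]4[cH]63`. As the drawing has it, C2-H4 and O5-H6 form, and Ru4-H4 and N6-H6 break. What happens here is the reduction of a carbonyl group by a ruthenium hydride and the amine bound beside it. Read the metal first: Ru4 holds H4 as a hydride and N6 as an amine, and N6 carries H6. The ligands on Ru4 at the start include benzene and a tosylated ethylenediamine. Both geometries and energies stem from a neural network potential, OrbMol v2. The partner is a ketone, with O5 doubly bonded to C2, and C2 carries a chlorinated aryl ring and, through a methylene, a chlorinated lactam ring system with a hydroxyl. The two drawn molecules lie together as a single complex at the start and at the end, and in the arrangement computed, the aromatic ring on C2 faces the ring ligand of Ru4.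

The forecaster had the structures, the type of step, the method and a remark on the start, but no number. The forecaster reasoned that H4 would pass to C2 while H6 moved to O5, in a single concerted but uneven event with the hydride running ahead of the proton. It judged that O5 already accepted a hydrogen bond from N6-H6 at the start, which promised a modest barrier. It reasoned that the ortho chlorine twisted the aryl ring out of conjugation with the carbonyl, and that the electron-withdrawing carbon bearing the hydroxyl and lactam also made C2 more electrophilic. It allowed for a weak attraction between the aryl ring and the benzene ligand that lasted to the saddle point, for some crowding from the chlorine, and for a slightly less eager hydride, as unsubstituted benzene donates more poorly than alkylated arenes. For the end, it expected an alcohol held to the electron-poor amido metal by a strong hydrogen bond from O5-H6 to N6, with donation from nitrogen helping the metal and the bond changes coming out moderately downhill. At the transition state, it expected the hydride to be substantially committed but not fully transferred, with C2-H4 far longer than a finished bond and Ru4-H4 stretched only modestly.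

Now for what the calculation found, energies first. OrbMol v2 aims to copy ωB97M-V/def2-TZVPD; a small network trained at this level on similar steps corrected its electronic energies. Zero-point energy is missing from the electronic energies, while a hydrogen moves in this step. Counting starts at the starting minimum, in gas-phase electronic energy. The path passes through a saddle point 17.6 kcal/mol above the start. The barrier is counted from one arrangement and conformer of the partners, and a lower one is not ruled out. The second minimum sits 6.6 kcal/mol above the first, which leaves a return barrier of 11.0 kcal/mol. Set these beside the forecast: the forecast of 8.0 kcal/mol for the barrier turned out 9.6 kcal/mol too low. The guess for end minus start, -6.0 kcal/mol, came out 12.6 kcal/mol too low.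

Follow the hydride next. At the saddle point C2-H4 is 1.20 Å, and for C2-H4 in the transition structure the guess was 1.55 Å, 0.35 Å too long. At the transition state Ru4-H4 is 2.00 Å; the guess for Ru4-H4 in the transition state, 1.74 Å, proved 0.26 Å too short. Then follow the proton. At the transition state O5-H6 reads 1.35 Å, while N6-H6 comes to 1.15 Å in the transition state. The hydride still bridges metal and carbon at the transition state, nearer to carbon, while the proton is on the move. The frame around these atoms completes the picture. At the saddle point O5-C2 comes to 1.33 Å, and Ru4-N6 is 2.09 Å in the transition state. The angle Ru4-H4-C2 measures 144° in the transition structure, and the angle N6-H6-O5 measures 168° in the transition state.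

Keep three limits in view when you read all this. Bond lengths at the start and the end are left out, as too few were checked. A stop on the way, at an ion pair in which only the hydride has moved, is not ruled out by this method, and it would mean a second saddle point. Only this step of the cycle was computed.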